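Start with what hangs on the reacting atoms in `COC(=O)[c:1]1nc[cH:4][n:8][n:2]1.c1ccc([C:9]#[CH:7])nc1>>COC(=O)[c:1]1nc[cH:4][cH:7][c:9]1-c1ccccn1.[N:8]#[N:2]`. In the ring of `COC(=O)[c:1]1nc[cH:4][n:8][n:2]1`, C1 carries the methyl ester group and sits between N2 and a second ring nitrogen. C4 carries a hydrogen and sits between N8 and a ring carbon, and N2 and N8 are joined to each other. In `[CH:7]#[C:9]c1ccccn1`, C9 carries the pyridyl group and C7 carries a hydrogen. As drawn, C1-C9 and C4-C7 form, C1-N2 and N8-C4 break, N2 and N8 leave as `N#N`, and `COC(=O)c1ncccc1-c1ccccn1` holds the new ring.

The forecaster reasoned that the ester on C1 and the two nitrogens beside it should make C1 the most electrophilic carbon of the ring. It thought the pyridyl group on C9 would withdraw electrons from the alkyne. It expected a barrier lower than that of a bare triazine with an unactivated alkyne because of the ester. The forecaster thought C1-N2 and N8-C4 should stay essentially intact at the transition state. It expected their rupture to come once the bicyclic region was passed. The forecaster concluded that C1-C9 should change before C1-N2. The forecaster pictured dinitrogen leaving on the same descending path with no saddle of its own. It expected two stages through one transition state, with that transition state central.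

As drawn, from left to right, this step is a Diels-Alder reaction of a triazine or pyridazine with an alkyne in which dinitrogen leaves in the same kinetic step. From the saddle point the path followed at this level leads down to the aromatic ring and N2 and passes the bicyclic adduct's geometry without stopping at a minimum.

Now for the calculation. Unless something else is named, an energy here is an electronic energy at B3LYP-D3(BJ)/def2-SVP in the gas phase, and a barrier is counted from the complex of the two partners. The bond orders are of Wiberg's kind, in the IAO basis.

Where does the transition state lie? The transition state comes at 16% of the stretch of the path in which the bonds change. Watch C4-C7 and C1-C9 there: at 16% of the stretch of the path in which the bonds change the electronic energy at B3LYP-D3(BJ)/def2-SVP in the gas phase is 23.5 kcal/mol above the complex of the two partners, with C1-C9 at 2.52 Å (bond order 0.20), C4-C7 at 1.96 Å (0.46), C1-N2 at 1.37 Å (1.25), N8-C4 at 1.39 Å (1.20). At the transition state, C4-C7 is further along than C1-C9, and at the transition state, C4-C7 is further along than C1-N2. The blind forecast that the transition state would be central does not hold: the four forming and breaking bonds have made 20% of their change in bond order at the transition state, on average: by that measure (under 40% early, over 60% late) it is early; where it lies on the way, in per cent of the stretch, is another measure.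

For the same saddle point the calculation gives a barrier of 27.8 kcal/mol in electronic energy above the complex of the two partners at ωB97M-V/def2-TZVP//B3LYP-D3(BJ)/def2-SVP in the gas phase. The climb along the path itself is a barrier of 23.5 kcal/mol in electronic energy above the complex of the two partners at B3LYP-D3(BJ)/def2-SVP in the gas phase. The blind forecast of 23.0 kcal/mol for the barrier in electronic energy above the complex of the two partners at B3LYP-D3(BJ)/def2-SVP in the gas phase came out 0.5 kcal/mol too low, which counts as a hit.

In what sequence do the bonds change? Along the path C1-C9 lags behind C4-C7. C4-C7 reaches half of its change at 24% of the stretch of the path in which the bonds change, and C1-C9 reaches half of its change at 41% of that stretch. C1-N2 reaches half of its change at 67% of that stretch, and N8-C4 reaches half of its change at 66% of that stretch. Along the path N8-C4 and C1-N2 change together. The pair at C1: the blind forecast that C1-C9 would change before C1-N2 along the path holds: along the path C1-C9 changes before C1-N2.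

Then look at C1-N2 and N8-C4 again: at 51% of the stretch of the path in which the bonds change the electronic energy at B3LYP-D3(BJ)/def2-SVP in the gas phase is 11.6 kcal/mol below the complex of the two partners, with C1-C9 at 1.68 Å (bond order 0.87), C4-C7 at 1.53 Å (0.99), C1-N2 at 1.52 Å (0.90), N8-C4 at 1.54 Å (0.90). At 51% of that stretch the path is not yet at its end: the energy there lies 85.2 kcal/mol above the minimum at the product end of the path. The step as a whole comes with a -96.8 kcal/mol reaction energy in electronic energy between the minima at the two ends of the path at B3LYP-D3(BJ)/def2-SVP in the gas phase. The blind forecast that the path would run in two stages holds: the path runs in two stages through a single transition state, with no minimum between them.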